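`c1coc([C:4]2=[CH:7][CH:9]=[CH:5][C@H:1]2[SiH3:8])c1`

A: Si8-C1 has to break and Si8-C4 has to form in `c1coc([C:4]2=[CH:7][CH:9]=[CH:5][C@H:1]2[SiH3:8])c1>>c1coc([C@@:4]2([SiH3:8])[CH:1]=[CH:5][CH:9]=[CH:7]2)c1`.

B: And the carbon ring?

A: C1-C5 rises to a double bond and C7-C9 rises to a double bond, while C4-C7 drops to a single bond and C9-C5 drops to a single bond. The silyl group stands on C1 in the reactant, and C1 also bears a hydrogen. In the product, C4 bears the silyl group and the five-membered oxygen ring.

B: What class of step do you call that?

A: As drawn, from left to right, this step is a [1,5]-sigmatropic shift of a silyl group around a cyclopentadiene ring.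

B: Where was the geometry found?

A: The saddle point and the minima on both sides were optimised at B3LYP-D3(BJ)/def2-SVP in the gas phase. Every other level is a single point on those geometries.

B: Then two questions are open. How high is the barrier, and how far does the number differ from level to level?

A: Barriers are counted from the reactant at its lowest located minimum; unless something else is named they are given in electronic energy, in the gas phase, at B3LYP-D3(BJ)/def2-SVP. The calculation finds a barrier in electronic energy above the reactant at its lowest located minimum at B3LYP-D3(BJ)/def2-SVP in the gas phase that comes to 18.2 kcal/mol. For the two sides of the step it has a reaction energy of 8.8 kcal/mol in electronic energy between the separate, relaxed molecules of the two sides at B3LYP-D3(BJ)/def2-SVP in the gas phase.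

B: What comes out at B3LYP/def2-SVP?

A: That single point yields a barrier in electronic energy above the reactant at its lowest located minimum at B3LYP/def2-SVP//B3LYP-D3(BJ)/def2-SVP in the gas phase that comes to 18.6 kcal/mol. Beside it stands a reaction energy of 9.3 kcal/mol in electronic energy between the separate, relaxed molecules of the two sides at B3LYP/def2-SVP//B3LYP-D3(BJ)/def2-SVP in the gas phase. Set against B3LYP-D3(BJ)/def2-SVP, B3LYP/def2-SVP//B3LYP-D3(BJ)/def2-SVP moves the barrier, counted from the reactant at its lowest located minimum, by 0.4 kcal/mol, which counts as about the same, both in electronic energy in the gas phase.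

B: Now the other basis set under that name. What does B3LYP/6-31G(d) give?

A: Here the saddle point comes out with a barrier in electronic energy above the reactant at its lowest located minimum at B3LYP/6-31G(d)//B3LYP-D3(BJ)/def2-SVP in the gas phase that comes to 18.9 kcal/mol. The two sides are separated by a reaction energy of 9.3 kcal/mol in electronic energy between the separate, relaxed molecules of the two sides at B3LYP/6-31G(d)//B3LYP-D3(BJ)/def2-SVP in the gas phase. Set against B3LYP-D3(BJ)/def2-SVP, B3LYP/6-31G(d)//B3LYP-D3(BJ)/def2-SVP moves the barrier, counted from the reactant at its lowest located minimum, by 0.7 kcal/mol, which counts as about the same, both in electronic energy in the gas phase.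

B: And with the next name, PBE0-D3(BJ)/def2-SVP?

A: This single point carries a barrier in electronic energy above the reactant at its lowest located minimum at PBE0-D3(BJ)/def2-SVP//B3LYP-D3(BJ)/def2-SVP in the gas phase that comes to 15.7 kcal/mol. Alongside it we have a reaction energy of 8.5 kcal/mol in electronic energy between the separate, relaxed molecules of the two sides at PBE0-D3(BJ)/def2-SVP//B3LYP-D3(BJ)/def2-SVP in the gas phase. Set against B3LYP-D3(BJ)/def2-SVP, PBE0-D3(BJ)/def2-SVP//B3LYP-D3(BJ)/def2-SVP lowers the barrier, counted from the reactant at its lowest located minimum, by 2.4 kcal/mol, both in electronic energy in the gas phase.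

B: That leaves two levels under one name. What about M06-2X/6-311+G(d,p)?

A: Its energies give a barrier in electronic energy above the reactant at its lowest located minimum at M06-2X/6-311+G(d,p)//B3LYP-D3(BJ)/def2-SVP in the gas phase that comes to 15.3 kcal/mol. For the two sides there is a reaction energy of 6.5 kcal/mol in electronic energy between the separate, relaxed molecules of the two sides at M06-2X/6-311+G(d,p)//B3LYP-D3(BJ)/def2-SVP in the gas phase. Set against B3LYP-D3(BJ)/def2-SVP, M06-2X/6-311+G(d,p)//B3LYP-D3(BJ)/def2-SVP lowers the barrier, counted from the reactant at its lowest located minimum, by 2.9 kcal/mol, both in electronic energy in the gas phase.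

B: And the last one, M06-2X/def2-TZVP?

A: The saddle point there has a barrier in electronic energy above the reactant at its lowest located minimum at M06-2X/def2-TZVP//B3LYP-D3(BJ)/def2-SVP in the gas phase that comes to 14.9 kcal/mol. Next to that comes a reaction energy of 7.0 kcal/mol in electronic energy between the separate, relaxed molecules of the two sides at M06-2X/def2-TZVP//B3LYP-D3(BJ)/def2-SVP in the gas phase. Set against B3LYP-D3(BJ)/def2-SVP, M06-2X/def2-TZVP//B3LYP-D3(BJ)/def2-SVP lowers the barrier, counted from the reactant at its lowest located minimum, by 3.2 kcal/mol, both in electronic energy in the gas phase.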